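Look at the groups on the reacting atoms in `CCCC1([S@H+:9][Si-:3](C)C)CC1>>CCCC1([S:9][SiH:3](C)C)CC1`: Si3 carries two methyl groups, and S9 carries H9 and a ring carbon. The step drawn here, read from left to right, is a shift of a hydrogen from sulfur to silicon in the Lewis adduct of a silylene with a single thiol molecule, the second half of the insertion into the S-H bond, computed in the gas phase. What else hangs on that ring carbon? It bears a straight propyl chain, and it belongs to a three-membered ring of carbon atoms. What is the molecule on the left, `CCCC1([SH+:9][Si-:3](C)C)CC1`? It is one species with a formal charge on each reacting atom: S9 is joined to the ring carbon, to H9 and to Si3 and carries the positive charge, and Si3 is joined to S9 and to the two methyl carbons and carries the negative charge. Which bonds change between the two sides? S9-H9 breaks, and Si3-H9 forms. What stands on the right, `CCCC1([S:9][SiH:3](C)C)CC1`? It is a neutral molecule with no formal charge on any atom. S9 has two bonds here, one to the ring carbon and one to Si3. Si3 has four bonds, to S9, to the former H9 and to the two methyl carbons. All barriers rest on electronic energies from B3LYP-D3(BJ)/def2-SVP; a barrier is counted from the reactant at its lowest located minimum; a solvent model enters by single points alone, on the geometries optimised in the gas phase. In the gas phase this step's barrier is 10.5 kcal/mol; in a conductor-like polarizable continuum model of acetonitrile it is 13.7 kcal/mol: a change of +3.2 kcal/mol. Among the steps counted for the class, 141 in all, the median of the shifts is +3.7 kcal/mol, and +2.8 kcal/mol to +4.6 kcal/mol is the span of eight in ten; this step is one of the counted; it lies within that span. If a further step of this class is in question, the estimate of the barrier in the conductor-like model of acetonitrile is the value in the gas phase plus 3.7 kcal/mol; the margin on that is 0.9 kcal/mol, the span's greatest distance from the median; that margin is on the change of medium alone. Worked through for this step, 10.5 kcal/mol plus 3.7 kcal/mol equals 14.2 kcal/mol; the calculation in the conductor-like model of acetonitrile gives 13.7 kcal/mol, a distance of 0.5 kcal/mol, inside the margin; had nothing been added, 3.2 kcal/mol would lie between the two.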